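Notes to self on the acetyl shift in `CC(=O)n1ccc(C)n1`. The forecaster could see the two drawn structures, the list of bonds that change, the method and the medium. It could see no geometry of the saddle point and no energy. The whole step, with labels, is `C[C:8](=O)[n:1]1[n:9][c:2](C)[cH:5][cH:7]1>>C[C:8](=O)[n:9]1[c:2](C)[cH:5][cH:7][n:1]1`.

What the drawings say on their own. In the reactant the acetyl carbon C8 is bonded to N1, whose ring neighbours are N9 and C7. In the product `C[C:8](=O)[n:9]1[n:1][cH:7][cH:5][c:2]1C` it is bonded to N9, whose ring neighbours are N1 and the methyl-bearing C2. N1-C8 breaks and C8-N9 forms. N1 and N9 are bonded to each other, so the reacting atoms C8, N1 and N9 make a ring of three atoms at the saddle point.

Now the forecast. The forecaster pictured C8 bridging the two nitrogens at the transition state. It reasoned that the carbonyl group would help, since the lone pair of the incoming nitrogen could push electron density onto the oxygen. The forecaster argued that C8 would take on some tetrahedral character in the bridge. It expected this to ease the shift relative to an alkyl or hydrogen shift. The forecaster thought the geometric price of the bridge would still be paid, and it thought the ring's pi system would be disturbed while the acetyl group is held by both nitrogens. From these two opposing considerations the forecaster guessed its barrier. On the look of the transition state, the forecaster reasoned that the two nitrogens should be chemically alike, so it expected a balanced bridge. It held that the methyl group on C2 should make the product slightly less stable than the reactant. The forecaster judged that this would shift the picture only a touch. Its committed guess was a central transition state, with the two partial bonds expected to have almost the same length.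

Now the geometry of the bridge. At the saddle point the calculation gives C8-N9 at 1.79 Å and N1-C8 at 1.79 Å at the transition state. Before any bond order, a definition: by bond order is meant the Wiberg bond order in the IAO basis, by charge the IAO charge, at B3LYP-D3(BJ)/def2-SVP on the data set's geometries. The calculation gives C8-N9 with a bond order of 0.44 at the transition state and N1-C8 with a bond order of 0.45. On how far each has come: C8-N9 stands at 43% of its change in bond order, and N1-C8 stands at 56% of its change in bond order. For the pair the calculation gives this average: the two forming and breaking bonds have made 49% of their change in bond order on average. The ring bonds respond too, and the calculation gives C2-N9 with a bond order of 1.38, N1-C7 with a bond order of 1.39 and C7-C5 with a bond order of 1.44. The charges in the three-atom ring come out as N9 with a charge of -0.19 e, C8 with a charge of 0.48 e and N1 with a charge of -0.18 e.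

Next the energies, and a convention is needed for them: what follows is electronic energy at B3LYP-D3/TZVP in the gas phase wherever nothing else is named, with each barrier counted from the reactant as the data set optimised it on its own. The energies are the RGD1 data set's own, at B3LYP-D3/TZVP; the set assigned the saddle point to this reaction with a trained classifier and reports no path followed from it at a DFT level; bond orders and charges are ours, at B3LYP-D3(BJ)/def2-SVP on the data set's geometries. For the forward step the calculation gives a barrier of 42.4 kcal/mol in electronic energy at B3LYP-D3/TZVP in the gas phase (above the reactant as the data set optimised it on its own). Between the two sides it gives a reaction energy of 1.1 kcal/mol in electronic energy at B3LYP-D3/TZVP in the gas phase (between the molecules of the two sides, each as the data set optimised it on its own). For the way back it gives a reverse barrier of 41.3 kcal/mol in electronic energy at B3LYP-D3/TZVP in the gas phase (above the product as the data set optimised it on its own).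

Verdicts, item by item. On the position of the transition state: the blind forecast that the transition state would be central holds: this is a central transition state. On the forming bond: the blind forecast of 1.92 Å for C8-N9 at the transition state came out 0.13 Å too long, which counts as a hit. On the breaking bond: the forecast of 1.90 Å for N1-C8 came out 0.11 Å too long, which counts as a hit. On the height of the barrier: the blind forecast of 38.0 kcal/mol for the barrier in electronic energy at B3LYP-D3/TZVP in the gas phase (above the reactant as the data set optimised it on its own) came out 4.4 kcal/mol too low.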